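Question: for the ring opening `C[CH:9]1[C:3](=O)[CH2:7]1>>C[CH2:9][CH:7]=[C:3]=O`, what did a forecast from the structures alone say about the transition state and the barrier, and what does the calculation give for each item?

The forecaster could see the two drawn structures, the list of bonds that change, and the method to be used; it could see no energy, no length and no bond order. The reactant `C[CH:9]1[CH2:7][C:3]1=O` is a three-membered ring made of C9, C3 and C7. C3 carries the carbonyl oxygen, C9 carries the methyl group, and C7 carries H7. In the product `C[CH2:9][CH:7]=[C:3]=O` the ring is gone. Between the two drawings C9-H7 forms, C7-H7 breaks and C9-C3 breaks, while C7-C3 rises to a double bond. The reacting atoms H7, C7, C3 and C9 make up a ring of four atoms at the transition state.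

On the barrier, the forecaster reasoned that the hydrogen has to move over a ring bond that is only partly cleaved. It thought that the negative character building up on C7 would be only partly stabilised by the neighbouring carbonyl group. The forecaster concluded that a hydrogen shift joined to a ring opening should be costly. It expected some help from the methyl group on C9, which should stabilise positive character on the carbon that receives the hydrogen.

On the geometry, the forecaster pictured H7 as still closer to C7 than to C9. The breaking bond C7-H7 should then be stretched clearly beyond a normal bond, and the forming bond C9-H7 was expected to be the longer of the two. On the look of the transition state, the forecaster judged that a hydrogen between its two carbons and a partly opened ring bond should make it central.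

The saddle point and the energies are the RGD1 data set's: electronic energies at B3LYP-D3/TZVP in the gas phase, each side as the set optimised it. The set assigned the saddle point to this reaction with a trained classifier and reports no path followed from it at a DFT level. Bond orders (Wiberg, IAO basis) and IAO charges are ours, at B3LYP-D3(BJ)/def2-SVP on the set's geometries.

The geometry comes first, beginning with the bond that forms. The optimised saddle point has a C9-H7 distance of 1.24 Å at the transition state. For this distance, the forecast of 1.50 Å for C9-H7 was 0.26 Å too long. The bond that H7 gives up is next: the same structure shows a C7-H7 distance of 1.37 Å. The forecast of 1.30 Å for C7-H7 was 0.07 Å too short, which counts as a hit. Set side by side, C9-H7 at the transition state, 1.24 Å, is shorter than C7-H7, 1.37 Å. The forecast that H7 would still be closer to C7, with C9-H7 the longer bond, does not hold. The ring bond stands beside them with a C9-C3 distance of 1.52 Å at the transition state.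

The bond orders say how far each bond has changed. For the two bonds to hydrogen, C9-H7 stands at 56% of its change in bond order, and C7-H7 stands at 59% of its change in bond order. For the ring bond, C9-C3 stands at 12% of its change in bond order. In the comparison of the ring bond with each bond to hydrogen, at the transition state, C9-C3 is less advanced than C9-H7, and at the transition state, C9-C3 is less advanced than C7-H7. The bond between C7 and the carbonyl carbon shows a bond order of 1.25 for C7-C3 at the transition state. Over the whole set, the three forming and breaking bonds have made 42% of their change in bond order on average. As to the position of the transition state, the blind forecast that the transition state would be central holds: the saddle point is central.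

The energies remain. The two sides differ by a reaction energy of -20.6 kcal/mol. For the back reaction the calculation finds a 74.9 kcal/mol reverse barrier above the product. In the forward direction the saddle point means a 54.4 kcal/mol barrier above the reactant. On that height, the blind forecast of 45.0 kcal/mol for the barrier was 9.4 kcal/mol too low.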